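`N[c:9]1[c:4](N)[c:1](=O)[c:3]1=O`

One bond has to break, and it is C1-C3, the bond that joins the two carbonyl carbons of the ring in `N[c:9]1[c:4](N)[c:1](=O)[c:3]1=O`. No new bond is made. In the drawn structures C1-C4 rises to a double bond, C3-C9 rises to a double bond, and C4-C9 drops to a single bond. C4 and C9 each carry an amino group, and each keeps it.

What comes out of that? With C1-C3 gone the ring is open, and the product `N[C:9]([C:4](N)=[C:1]=O)=[C:3]=O` is a chain. C1 and C3 now stand at its two ends, each doubly bonded to its oxygen on one side and to its carbon neighbour on the other, while C4 and C9 form the middle of the chain.

What does the saddle point look like? The four reacting atoms, C1, C3, C9 and C4, form a ring of four atoms there. This saddle point and the minima on both sides of it were optimised at B3LYP-D3(BJ)/def2-SVP, and each of the other levels is a single point on those geometries.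

How high is the climb from the closed ring to this saddle point, and how does the number move when these geometries are handed to other levels? An energy needs its convention before it can be read: the level is B3LYP-D3(BJ)/def2-SVP in the gas phase and the energies are given in electronic energy, unless something else is named; a barrier is counted from the minimum at the reactant end of the path.

At the level of the geometries, the calculation gives a barrier in electronic energy above the minimum at the reactant end of the path at B3LYP-D3(BJ)/def2-SVP in the gas phase that comes to 44.7 kcal/mol.

What do the other levels give for the barrier? Without the dispersion term and with the basis set kept, the calculation gives a barrier in electronic energy above the minimum at the reactant end of the path at B3LYP/def2-SVP//B3LYP-D3(BJ)/def2-SVP in the gas phase that comes to 45.2 kcal/mol. The next level yields a barrier in electronic energy above the minimum at the reactant end of the path at M06-2X/def2-TZVP//B3LYP-D3(BJ)/def2-SVP in the gas phase that comes to 46.7 kcal/mol. The last of the four yields a barrier in electronic energy above the minimum at the reactant end of the path at ωB97M-V/def2-TZVP//B3LYP-D3(BJ)/def2-SVP in the gas phase that comes to 46.7 kcal/mol.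

Where does the open chain lie against the closed ring? For the geometries' own level the calculation gives a reaction energy in electronic energy between the minima at the two ends of the path at B3LYP-D3(BJ)/def2-SVP in the gas phase that comes to 36.7 kcal/mol. Next comes a reaction energy in electronic energy between the minima at the two ends of the path at B3LYP/def2-SVP//B3LYP-D3(BJ)/def2-SVP in the gas phase that comes to 36.9 kcal/mol. Then the calculation gives a reaction energy in electronic energy between the minima at the two ends of the path at M06-2X/def2-TZVP//B3LYP-D3(BJ)/def2-SVP in the gas phase that comes to 33.4 kcal/mol. The fourth level yields a reaction energy in electronic energy between the minima at the two ends of the path at ωB97M-V/def2-TZVP//B3LYP-D3(BJ)/def2-SVP in the gas phase that comes to 34.5 kcal/mol.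

How far does each of the three single-point levels move the barrier against the geometries' own level? Taken in the order used above, the calculation finds that in electronic energy in the gas phase, the change from B3LYP-D3(BJ)/def2-SVP to B3LYP/def2-SVP//B3LYP-D3(BJ)/def2-SVP moves the barrier, counted from the minimum at the reactant end of the path, by 0.4 kcal/mol, which counts as about the same. For the next level it finds that in electronic energy in the gas phase, the change from B3LYP-D3(BJ)/def2-SVP to M06-2X/def2-TZVP//B3LYP-D3(BJ)/def2-SVP raises the barrier, counted from the minimum at the reactant end of the path, by 2.0 kcal/mol. For the last one it finds that in electronic energy in the gas phase, the change from B3LYP-D3(BJ)/def2-SVP to ωB97M-V/def2-TZVP//B3LYP-D3(BJ)/def2-SVP raises the barrier, counted from the minimum at the reactant end of the path, by 1.9 kcal/mol.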